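What happens in `CC(C)/[CH:3]=[S+:4]/[O-:9].Fc1ccc([C:6]#[CH:5])cc1>>CC(C)[C@H:3]1[S:4][O:9][C:6](c2ccc(F)cc2)=[CH:5]1`, and how high is its barrier?

An isopropyl group stands on C3, beside one hydrogen, and C3 is joined by a double bond to S4. S4 bears a formal positive charge and carries O9, which bears a formal negative charge. Read along that chain and you have three atoms in a row: a carbon at one end, the sulfur in the middle, an oxygen at the other end. Now look at the alkyne. C5 is its terminal carbon and carries a hydrogen. C6 is the inner carbon and carries the fluorophenyl ring, with the fluorine on the ring carbon opposite the alkyne. So the triple bond has two different ends, one with a hydrogen and one with an aryl ring.

Next, take the product and see which ends have met. C3 is now bonded to C5, the carbon with the hydrogen. O9 is now bonded to C6, the carbon with the aryl ring. Walk round the new ring from C3 and you pass S4, O9, C6 and C5 and come back to C3: five atoms, made up of three carbons, one sulfur and one oxygen. The two ends of the three-atom chain have each taken one carbon of the alkyne, so the chain and the alkyne are closed into that ring. The isopropyl group remains on C3, which has become a stereocentre, and the fluorophenyl ring remains on C6. The formal charges on S4 and O9 are gone from the drawing. Two new bonds belong to this single step, and at its saddle point the reacting atoms form a ring of five atoms.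

Each number in a solvent rests on single points at the gas-phase geometries, in electronic energy at B3LYP-D3(BJ)/def2-SVP, and is set against the gas phase; the barrier is counted from the complex of the two partners; up to 0.5 kcal/mol counts as about the same. The calculation finds a barrier of 17.8 kcal/mol in the gas phase for this step. For acetonitrile, the conductor-like model raises the barrier by 0.7 kcal/mol; SMD lowers it by 0.1 kcal/mol: the second counts as about the same as in the gas phase. For toluene, the conductor-like model raises the barrier by 0.4 kcal/mol; SMD lowers it by 0.4 kcal/mol: both count as about the same as in the gas phase. Acetonitrile and toluene leave the barrier about where the other does, 0.3 kcal/mol apart, both in the conductor-like model. Charges are IAO charges. The labelled atoms are C3, S4 and O9 of the sulfur compound and C5 and C6 of the alkyne; at them C3-C5 forms, O9-C6 forms, C3-S4 drops to a single bond and C5-C6 drops to a double bond. The labelled atoms bear 0.31 e less charge, whatever its sign, at the transition state than at the reactant end of the path. Of every 100 steps computed alike whose labelled atoms bear over 0.10 e less charge, signs aside, at the transition state, acetonitrile in the conductor-like model lowers the barrier in 31, leaves it about the same in 35 and raises it in 34: this step is one of the 34 with the higher barrier; in SMD acetonitrile leaves this step's barrier about the same. This step's gas-phase barrier is better taken from ωB97M-V/def2-TZVP, which on the same geometries gives 26.4 kcal/mol.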